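The bonds that have to be made can be read off the labelled reaction `CC[C:2]#[N+:3][CH2-:6].[CH:9]#[CH:1]>>CC[C:2]1=[N:3][CH2:6][CH:1]=[CH:9]1`: C2-C9 and C6-C1 form, and no bond is drawn as breaking. In `[CH2-:6][N+:3]#[C:2]CC`, C2 carries the ethyl group and is joined to N3, which bears a formal positive charge, while C6 is a methylene end with a formal negative charge. The partner `[CH:9]#[CH:1]` brings two carbons, C9 and C1, joined by a triple bond. C2 takes up C9 and C6 takes up C1, so the two ends of the chain C2, N3, C6 are tied to the two ends of the alkyne, and a ring of five atoms closes in `CC[C:2]1=[N:3][CH2:6][CH:1]=[CH:9]1`. The triple bonds C9-C1 and C2-N3 end there as double bonds, with the ethyl group still on C2.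

As drawn, from left to right, this step is a 1,3-dipolar cycloaddition of a nitrile ylide to an alkyne.

The saddle point of this step and the minima on both sides were optimised at B3LYP-D3(BJ)/def2-SVP, the geometry's own level, and each of the other levels is a single point on those geometries. Two questions stay open. How far does the barrier differ from one level to the next? And how high does it stand at each of them? Energies are given in electronic energy at B3LYP-D3(BJ)/def2-SVP in the gas phase and a barrier is counted from the separated molecules, unless something else is named.

The dispersion term belongs to the geometry's own level, and it is the place to begin: at B3LYP-D3(BJ)/def2-SVP, in electronic energy, the D3(BJ) dispersion term lowers the barrier, counted from the separated molecules, by 3.9 kcal/mol. The next single point on those geometries brings a new functional: in electronic energy in the gas phase, the change from B3LYP-D3(BJ)/def2-SVP to M06-2X/6-311+G(d,p)//B3LYP-D3(BJ)/def2-SVP raises the barrier, counted from the separated molecules, by 1.9 kcal/mol. Another single point comes next: in electronic energy in the gas phase, the change from B3LYP-D3(BJ)/def2-SVP to M06-2X/6-31G(d)//B3LYP-D3(BJ)/def2-SVP moves the barrier, counted from the separated molecules, by 0.9 kcal/mol: the two values count as about the same. The last of them keeps the basis set of the geometry's own level: in electronic energy in the gas phase, the change from B3LYP-D3(BJ)/def2-SVP to PBE0-D3(BJ)/def2-SVP//B3LYP-D3(BJ)/def2-SVP lowers the barrier, counted from the separated molecules, by 1.3 kcal/mol.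

The barriers themselves stand in the same order of levels: on the geometries optimised at B3LYP-D3(BJ)/def2-SVP, the saddle point's and those of the minima on both sides, the barrier in electronic energy above the separated molecules in the gas phase comes to 4.5 kcal/mol at B3LYP-D3(BJ)/def2-SVP, 8.4 kcal/mol at B3LYP/def2-SVP, 6.4 kcal/mol at M06-2X/6-311+G(d,p), 5.4 kcal/mol at M06-2X/6-31G(d) and 3.2 kcal/mol at PBE0-D3(BJ)/def2-SVP.

Now the reaction energies, from the two reactants to the ring, in that order of levels once more. The calculation has a reaction energy that comes to -95.5 kcal/mol in electronic energy between the separate, relaxed molecules of the two sides at B3LYP-D3(BJ)/def2-SVP in the gas phase. Next comes a reaction energy that comes to -91.0 kcal/mol in electronic energy between the separate, relaxed molecules of the two sides at B3LYP/def2-SVP//B3LYP-D3(BJ)/def2-SVP in the gas phase. The third entry is a reaction energy that comes to -95.2 kcal/mol in electronic energy between the separate, relaxed molecules of the two sides at M06-2X/6-311+G(d,p)//B3LYP-D3(BJ)/def2-SVP in the gas phase. Beside it stands a reaction energy that comes to -102.2 kcal/mol in electronic energy between the separate, relaxed molecules of the two sides at M06-2X/6-31G(d)//B3LYP-D3(BJ)/def2-SVP in the gas phase. The series closes with a reaction energy that comes to -106.6 kcal/mol in electronic energy between the separate, relaxed molecules of the two sides at PBE0-D3(BJ)/def2-SVP//B3LYP-D3(BJ)/def2-SVP in the gas phase.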